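On the left of `FC(F)(F)[C:2](=[NH:7])[O:9][CH2:3]/[CH:1]=[CH:8]/Br>>FC(F)(F)[C:2]([NH:7][C@H:8](Br)[CH:1]=[CH2:3])=[O:9]`, a trifluoromethyl group sits on C2, and that same carbon carries O9 and N7, with N7 double-bonded to it and bearing one hydrogen. O9 leads to the methylene carbon C3, C3 is joined to C1, and C1 is double-bonded to C8, which carries the bromine. So the bromine stands at the end of the alkene that lies away from the oxygen. On the right, C8 holds the bromine, a hydrogen and the nitrogen, C1 and C3 make up a terminal alkene, and C2 is a carbonyl carbon.

Reading across, N7-C8 forms and O9-C3 breaks. C2-O9 rises to a double bond and N7-C2 drops to a single bond, while C3-C1 rises to a double bond and C1-C8 drops to a single bond. As drawn, from left to right, this step is a [3,3]-sigmatropic rearrangement of an allylic imidate to an amide (the Overman type).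

The saddle point and the minima on both sides were optimised at B3LYP-D3(BJ)/def2-SVP, in gas phase. At the saddle point the reacting atoms form a ring of six atoms, in a chair shape. For a chemist deciding how far to trust a barrier, the questions are plain. How high is it at the level that found these structures? What do other levels give on those same structures, and how far apart do the numbers lie?

For all that comes next, unless the sentence names something else, read every energy as electronic energy at B3LYP-D3(BJ)/def2-SVP in the gas phase and every barrier as measured from the reactant at its lowest located minimum. The step starts with a barrier of 34.2 kcal/mol at B3LYP-D3(BJ)/def2-SVP in the gas phase, in electronic energy, above the reactant at its lowest located minimum. Changing the basis set by a single point on those structures brings a barrier of 33.2 kcal/mol at B3LYP-D3(BJ)/6-31G(d)//B3LYP-D3(BJ)/def2-SVP in the gas phase, in electronic energy, above the reactant at its lowest located minimum. Keeping that basis set and changing the functional brings a barrier of 42.1 kcal/mol at M06-2X/6-31G(d)//B3LYP-D3(BJ)/def2-SVP in the gas phase, in electronic energy, above the reactant at its lowest located minimum.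

Now the whole step, from `N=C(OC/C=C/Br)C(F)(F)F` to `C=C[C@@H](Br)NC(=O)C(F)(F)F`. The calculation has a reaction energy of -20.7 kcal/mol at B3LYP-D3(BJ)/def2-SVP in the gas phase, in electronic energy, between the reactant and the product, each at its lowest located minimum. The second basis set brings a reaction energy of -19.3 kcal/mol at B3LYP-D3(BJ)/6-31G(d)//B3LYP-D3(BJ)/def2-SVP in the gas phase, in electronic energy, between the reactant and the product, each at its lowest located minimum. The single point with the second functional brings a reaction energy of -16.3 kcal/mol at M06-2X/6-31G(d)//B3LYP-D3(BJ)/def2-SVP in the gas phase, in electronic energy, between the reactant and the product, each at its lowest located minimum.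

How far does the barrier at that final level stand from the barrier at the level of the geometries? In electronic energy in the gas phase, the change from B3LYP-D3(BJ)/def2-SVP to M06-2X/6-31G(d)//B3LYP-D3(BJ)/def2-SVP raises the barrier, counted from the reactant at its lowest located minimum, by 7.9 kcal/mol.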